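The step to read is `C[C:6](=O)[C@:1]1(C)[CH:5]=[CH:4][C:3](CC#N)=[CH:2]1>>C[C:6](=O)[C@H:5]1[C:1](C)=[CH:2][C:3](CC#N)=[CH:4]1`. In the reactant the ring carbon C1 is quaternary: it carries a methyl group and an acetyl group, attached through the carbonyl carbon C6, and it stands between C2 and C5 in a five-membered ring. Its neighbour C5 carries a hydrogen and is doubly bonded to C4, while C3 carries a cyanomethyl group and is doubly bonded to C2. As drawn, from left to right, this step is a [1,5]-sigmatropic shift of an acyl group around a cyclopentadiene ring. As drawn, C6-C5 forms and C6-C1 breaks. In the product C5 carries the hydrogen and the acetyl group, C1 carries the methyl group and is doubly bonded to C2, and C3 is doubly bonded to C4.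

From the structures one would expect a short path for the migrating carbon. The forecaster reasoned that C6 only has to slide across one ring edge between the neighbours C1 and C5. The forecaster pictured a bridged transition state with C6 above that edge. The carbonyl antibonding orbital should give this structure extra stabilization through its interaction with the ring. The acetyl group was thus expected to migrate over a barrier below that of a methyl group. The forecaster judged the product diene to be the more stable one because the methyl group on C1 would make it more highly substituted. The acetyl group should also sit more easily on the tertiary carbon C5 than on the quaternary carbon C1. The cyanomethyl group and the carbonyl group were thought to differentiate little between the two sides. The product should therefore lie below the reactant.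

Energies are given in electronic energy at ωB97M-V/def2-TZVP//B3LYP-D3(BJ)/def2-SVP in the gas phase, unless something else is named, and a barrier is counted from the reactant at its lowest located minimum. The saddle point of the shift stands at a 21.8 kcal/mol barrier in electronic energy above the reactant at its lowest located minimum at ωB97M-V/def2-TZVP//B3LYP-D3(BJ)/def2-SVP in the gas phase. The blind forecast of 23.0 kcal/mol for the barrier in electronic energy above the reactant at its lowest located minimum at ωB97M-V/def2-TZVP//B3LYP-D3(BJ)/def2-SVP in the gas phase lies 1.2 kcal/mol over the calculated value and counts as a hit.

Where the count starts is a choice. The minimum at the reactant end of the path is a starting point of its own. Counted from it, the same saddle point carries a 21.3 kcal/mol barrier in electronic energy above the minimum at the reactant end of the path at ωB97M-V/def2-TZVP//B3LYP-D3(BJ)/def2-SVP in the gas phase.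

What changes next is the level of theory. With the saddle point and the minima on both sides kept as optimised at B3LYP-D3(BJ)/def2-SVP, the barrier in electronic energy above the reactant at its lowest located minimum in the gas phase comes to 18.8 kcal/mol at B3LYP-D3(BJ)/def2-SVP, 19.8 kcal/mol at M06-2X/6-31G(d), 17.7 kcal/mol at PBE0-D3(BJ)/def2-TZVP, 21.5 kcal/mol at ωB97X-D/6-311+G(d,p) and 21.8 kcal/mol at ωB97M-V/def2-TZVP. Each value can be read against the level of the geometry itself. Set against B3LYP-D3(BJ)/def2-SVP, PBE0-D3(BJ)/def2-TZVP//B3LYP-D3(BJ)/def2-SVP lowers the barrier, counted from the reactant at its lowest located minimum, by 1.1 kcal/mol, both in electronic energy in the gas phase. In the same comparison, set against B3LYP-D3(BJ)/def2-SVP, ωB97X-D/6-311+G(d,p)//B3LYP-D3(BJ)/def2-SVP raises the barrier, counted from the reactant at its lowest located minimum, by 2.7 kcal/mol, both in electronic energy in the gas phase.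

The step delivers a reaction energy of -2.6 kcal/mol in electronic energy between the minima at the two ends of the path at ωB97M-V/def2-TZVP//B3LYP-D3(BJ)/def2-SVP in the gas phase. It also shows a reaction energy of -2.6 kcal/mol in electronic energy between the separate, relaxed molecules of the two sides at ωB97M-V/def2-TZVP//B3LYP-D3(BJ)/def2-SVP in the gas phase. The geometry's level has a reaction energy of -3.0 kcal/mol in electronic energy between the minima at the two ends of the path at B3LYP-D3(BJ)/def2-SVP in the gas phase. The blind forecast of -4.0 kcal/mol for the reaction energy in electronic energy between the separate, relaxed molecules of the two sides at ωB97M-V/def2-TZVP//B3LYP-D3(BJ)/def2-SVP in the gas phase lies 1.4 kcal/mol under the calculated value and counts as a hit.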